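Put yourself in the forecaster's seat, with nothing but the drawings. The forecaster thought at once of a cyclic fragmentation, in which the ethyl group would hand a hydrogen to an oxygen of the nitro group and the rest would fall apart around it.

Let me set the drawings before you. The reactant is `O=[C:6]([O:9][CH2:10][CH3:5])[N+:3](=[O:8])[O-:7]`. The products are three molecules: `[CH2:5]=[CH2:10]`, `O=[C:6]=[O:9]` and `[OH:8][N:3]=[O:7]`. What has to change between the two pictures? O8-H5 forms. Three bonds break: C5-H5, C10-O9 and N3-C6. Count the atoms involved: H5, C5, C10, O9, C6, N3 and O8. That is a ring of seven atoms at the saddle point.

How high did the forecaster expect the barrier to be? The forecaster reasoned that the nitro group on the carbonyl carbon would weaken the carbon-nitrogen bond. It thought the acyl carbon should be eager to leave as carbon dioxide. The forecaster judged the nitro oxygens basic enough to take up a hydrogen from the end carbon of the ethyl group. It reasoned that three stable small molecules and weak breaking bonds should put the barrier under that of an ordinary ester elimination.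

And the geometry? The forecaster expected C10-O9 to be considerably stretched, since it pictured the release of ethylene as the main motion. The hydrogen transfer was expected to be the less advanced change, with O8-H5 still clearly longer than a normal hydroxyl bond. The forecaster weighed the one against the other and concluded that the transition state would be central.

Now to what the calculation gives, geometry to begin with. At the saddle point it finds 1.51 Å for O8-H5 and 1.90 Å for N3-C6 and 2.09 Å for C10-O9 and 1.21 Å for C5-H5 at the transition state.

How far has each bond come? You need a yardstick for that: the charges are IAO charges and the bond orders are of Wiberg's kind, in the IAO basis, at B3LYP-D3(BJ)/def2-SVP on the data set's geometries. For the ester carbon-oxygen bond, C10-O9 has made 70% of its change in bond order at the transition state. For the new bond to hydrogen, O8-H5 has made 28% of its change in bond order. The two remaining breaking bonds stand between these: N3-C6 has made 46% of its change in bond order, and C5-H5 has made 38% of its change in bond order. Setting the bonds side by side, at the transition state, C10-O9 is further along than O8-H5, and C10-O9 is further along than C5-H5 at the transition state. Over the whole ring, on average the four forming and breaking bonds stand at 45% of their change in bond order at the transition state. The calculation also gives a synchronicity of 0.82 at the transition state.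

Where does the charge sit? The calculation puts 0.01 e on C10 at the transition state and -0.44 e on C5, with 0.27 e on H5.

Now the energies, and a word on convention before them: energies are given in electronic energy at B3LYP-D3/TZVP in the gas phase, unless something else is named, and a barrier is counted from the reactant as the data set optimised it on its own. The energies are the RGD1 data set's own, at B3LYP-D3/TZVP; the set assigned the saddle point to this reaction with a trained classifier and reports no path followed from it at a DFT level; bond orders and charges are ours, at B3LYP-D3(BJ)/def2-SVP on the data set's geometries. The calculation gives a 40.8 kcal/mol barrier in electronic energy at B3LYP-D3/TZVP in the gas phase (above the reactant as the data set optimised it on its own). Between the two sides it gives a reaction energy of -5.6 kcal/mol in electronic energy at B3LYP-D3/TZVP in the gas phase (between the molecules of the two sides, each as the data set optimised it on its own). For the way back, three molecules into one, it gives a reverse barrier of 46.4 kcal/mol in electronic energy at B3LYP-D3/TZVP in the gas phase (above the separate products, each as the data set optimised it on its own).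

So how did each guess come out? Take them one at a time. On the height of the barrier: the blind forecast of 36.0 kcal/mol for the barrier in electronic energy at B3LYP-D3/TZVP in the gas phase (above the reactant as the data set optimised it on its own) came out 4.8 kcal/mol too low. On the new bond to hydrogen: the blind forecast of 1.30 Å for O8-H5 at the transition state came out 0.21 Å too short. On the ester carbon-oxygen bond: the forecast of 2.05 Å for C10-O9 came out 0.04 Å too short, which counts as a hit. On the look of the saddle point: the blind forecast that the transition state would be central holds: this is a central transition state.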